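Which bonds have to be made and broken between the labelled atoms in the step `CO[C:8](=[O:7])[CH-:4][N+:5]#[C:9]c1ccccc1Cl>>CO[c:8]1[o:7][c:9](-c2ccccc2Cl)[n:5][cH:4]1`, and what does each side of it hold?

The step drawn here, read from left to right, is a ring closure of a C-acyl nitrile ylide to an oxazole.

One bond has to be made: C9-O7, between the carbonyl oxygen O7 and the terminal carbon C9 of the nitrile ylide. No bond between two atoms is lost outright, and the remaining changes lie in bond multiplicity. With the product drawn in localised bonds, the carbonyl bond C8-O7 drops to a single bond. C4-C8, a single bond on the left, rises to a double bond. The triple bond C9-N5 of the reactant appears as a double bond in the product. The new bond C9-O7 closes a ring that runs through C8, O7, C9, N5 and C4.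

The left side is one molecule, a methyl ester carrying the ylide unit. Its ester carbon C8 bears the methoxy group. C4 bears one hydrogen and the formal negative charge, and N5 bears the formal positive charge. C9 bears a phenyl ring with a chlorine atom ortho to the point of attachment. The right side is also one molecule, an oxazole with no formal charges. Its five-membered ring holds one oxygen atom and one nitrogen atom, and it has a methoxy substituent and a chlorophenyl substituent.

Everything here is at B3LYP-D3(BJ)/def2-SVP in the gas phase, the geometries and harmonic frequencies too; the class is one in which one molecule becomes another; both reaction energies are taken between the reactant and the product, each at its lowest located minimum, the reactant side's energy being taken off the product side's.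

A correction of +1.9 kcal/mol leads from this step's reaction energy of -20.4 kcal/mol in electronic energy to -18.5 kcal/mol with zero-point energy.

With the count of molecules unchanged no vibration is won from free motion or lost to it; each vibration holds zero-point energy even at absolute zero, and the correction comes from how stiff the vibrations are on either side.

Whatever the class, over 17,607 computed steps in which one molecule becomes another, the largest with 26 non-hydrogen atoms, the median of the corrections is 0.0 kcal/mol and four in five fall between -0.9 kcal/mol and +1.9 kcal/mol; without a class to go by, the rule by the count of molecules gives the estimate: the electronic reaction energy itself, with a margin of 1.9 kcal/mol.

For the 54 steps counted in this class alone the correction has a median of +2.2 kcal/mol and spans +1.8 kcal/mol to +2.5 kcal/mol in four cases of five; the step told here stands inside that range.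

The reaction energy with zero-point energy of a further step of this class is estimated as its electronic reaction energy plus 2.2 kcal/mol, the margin being 0.4 kcal/mol, that range's farthest reach from its median, which covers at least four in five of the counted steps; the margins told here describe the correction's spread, not the reaction energy's accuracy.

On this step the rule by the count of molecules adds nothing: -20.4 kcal/mol against -18.5 kcal/mol computed, 1.9 kcal/mol apart, inside the count's margin of 1.9 kcal/mol.

Worked with the class's median, -20.4 kcal/mol plus 2.2 kcal/mol comes to -18.2 kcal/mol, which lies 0.3 kcal/mol from the computed -18.5 kcal/mol, inside the class's margin of 0.4 kcal/mol; here the class's rule comes nearer.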